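`C[S:8]CC1CC1.C[CH:9](C)[Cl:4]`

The question is how high the barrier of this step stands, and what that figure means once its terms are named. S8 bears a methyl group and a cyclopropylmethyl group. C9 bears two methyl groups, one hydrogen and Cl4. The step as drawn is `C[S:8]CC1CC1.C[CH:9](C)[Cl:4]>>C[S@+:8](CC1CC1)[CH:9](C)C.[Cl-:4]`. The bond S8-C9 forms and C9-Cl4 breaks, so the two neutral molecules on the left become a cation and an anion on the right. As drawn, from left to right, this step is a bimolecular alkylation of a sulfide by an alkyl halide to a sulfonium salt.

The forecaster reasoned that S8 should be a moderately nucleophilic centre with no special activation. The forecaster thought that the two methyl groups on C9 would slow backside attack. The forecaster judged chloride a competent but not outstanding leaving group. The forecaster expected a barrier somewhat above that of a primary chloride. For the far end of the step, the forecaster expected the sulfonium cation and free chloride to lie above the neutral molecules. The forecaster reasoned that the carbon-chlorine bond lost would be stronger than the carbon-sulfur bond gained. The forecaster concluded that the step should be noticeably endothermic.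

What follows is electronic energy at ωB97M-V/def2-TZVP on geometries from B3LYP-D3(BJ)/ma-def2-SVP (with p functions on hydrogen) in a conductor-like polarizable continuum model of acetonitrile wherever nothing else is named, with each barrier counted from the separated molecules; the geometries were optimised in that medium too. The calculation gives a barrier of 22.9 kcal/mol in electronic energy above the separated molecules at ωB97M-V/def2-TZVP//B3LYP-D3(BJ)/ma-def2-SVP (with p functions on hydrogen) in a conductor-like polarizable continuum model of acetonitrile. The blind forecast of 28.0 kcal/mol for the barrier in electronic energy above the separated molecules at ωB97M-V/def2-TZVP//B3LYP-D3(BJ)/ma-def2-SVP (with p functions on hydrogen) in a conductor-like polarizable continuum model of acetonitrile was 5.1 kcal/mol too high.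

Which number is meant depends first on the kind of energy, and the bare electronic value is only the start of the list. The next entry is a barrier of 22.5 kcal/mol in electronic energy with zero-point energy above the separated molecules at ωB97M-V/def2-TZVP//B3LYP-D3(BJ)/ma-def2-SVP (with p functions on hydrogen) in a conductor-like polarizable continuum model of acetonitrile. Enthalpy brings a barrier of 23.1 kcal/mol in enthalpy above the separated molecules at ωB97M-V/def2-TZVP//B3LYP-D3(BJ)/ma-def2-SVP (with p functions on hydrogen) in a conductor-like polarizable continuum model of acetonitrile. The quantity that enters the rate of a step is the reversible work of carrying the reactants up to the saddle point at a fixed temperature. On that footing the step has a barrier of 33.1 kcal/mol in free energy (harmonic, 1 atm) above the separated molecules at ωB97M-V/def2-TZVP//B3LYP-D3(BJ)/ma-def2-SVP (with p functions on hydrogen) in a conductor-like polarizable continuum model of acetonitrile. The treatment of the low modes leads to a barrier of 34.4 kcal/mol in free energy (low modes after Grimme, 1 atm) above the separated molecules at ωB97M-V/def2-TZVP//B3LYP-D3(BJ)/ma-def2-SVP (with p functions on hydrogen) in a conductor-like polarizable continuum model of acetonitrile. The standard state comes next, with a barrier of 31.2 kcal/mol in free energy (harmonic, 1 M) above the separated molecules at ωB97M-V/def2-TZVP//B3LYP-D3(BJ)/ma-def2-SVP (with p functions on hydrogen) in a conductor-like polarizable continuum model of acetonitrile. Its counterpart for the low modes is a barrier of 32.5 kcal/mol in free energy (low modes after Grimme, 1 M) above the separated molecules at ωB97M-V/def2-TZVP//B3LYP-D3(BJ)/ma-def2-SVP (with p functions on hydrogen) in a conductor-like polarizable continuum model of acetonitrile.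

The level of theory is the second choice behind the figure, and four levels can be set side by side on one set of structures. With the saddle point and the minima on both sides kept as optimised at B3LYP-D3(BJ)/ma-def2-SVP (with p functions on hydrogen), the barrier in electronic energy above the separated molecules in a conductor-like polarizable continuum model of acetonitrile comes to 13.2 kcal/mol at B3LYP-D3(BJ)/ma-def2-SVP (with p functions on hydrogen), 16.4 kcal/mol at B3LYP-D3(BJ)/def2-TZVP, 24.0 kcal/mol at M06-2X/def2-TZVP and 22.9 kcal/mol at ωB97M-V/def2-TZVP.

The medium comes last. Going from the gas phase to a conductor-like polarizable continuum model of acetonitrile at B3LYP-D3(BJ)/ma-def2-SVP (with p functions on hydrogen), both on the geometries optimised in a conductor-like polarizable continuum model of acetonitrile, in electronic energy, lowers the barrier, counted from the separated molecules, by 10.6 kcal/mol. A second continuum allows the same comparison: going from the gas phase to a conductor-like polarizable continuum model of dichloromethane at B3LYP-D3(BJ)/ma-def2-SVP (with p functions on hydrogen), both on the geometries optimised in a conductor-like polarizable continuum model of acetonitrile, in electronic energy, lowers the barrier, counted from the separated molecules, by 9.3 kcal/mol. For a third continuum, going from the gas phase to a conductor-like polarizable continuum model of water at B3LYP-D3(BJ)/ma-def2-SVP (with p functions on hydrogen), both on the geometries optimised in a conductor-like polarizable continuum model of acetonitrile, in electronic energy, lowers the barrier, counted from the separated molecules, by 10.8 kcal/mol.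

What remains is where the step leads. The path has a -7.4 kcal/mol reaction energy in electronic energy between the minima at the two ends of the path at B3LYP-D3(BJ)/ma-def2-SVP (with p functions on hydrogen) in a conductor-like polarizable continuum model of acetonitrile. The step closes with a -3.3 kcal/mol reaction energy in electronic energy between the minima at the two ends of the path at ωB97M-V/def2-TZVP//B3LYP-D3(BJ)/ma-def2-SVP (with p functions on hydrogen) in a conductor-like polarizable continuum model of acetonitrile. The two sides show a -0.4 kcal/mol reaction energy in electronic energy between the separate, relaxed molecules of the two sides at ωB97M-V/def2-TZVP//B3LYP-D3(BJ)/ma-def2-SVP (with p functions on hydrogen) in a conductor-like polarizable continuum model of acetonitrile. The blind forecast of 10.0 kcal/mol for the reaction energy in electronic energy between the separate, relaxed molecules of the two sides at ωB97M-V/def2-TZVP//B3LYP-D3(BJ)/ma-def2-SVP (with p functions on hydrogen) in a conductor-like polarizable continuum model of acetonitrile was 10.4 kcal/mol too high.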